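I start with the drawing. The dimethoxymethyl member is `[CH2:9]=[N+:8]=[N-:4].COC(OC)[CH:3]=[C:5](C)C>>COC(OC)[C@@H:3]1[CH2:9][N:8]=[N:4][C:5]1(C)C`. The isopropoxy member is `[CH2:9]=[N+:8]=[N-:4].CC(C)O[CH:3]=[C:5](C)C>>CC(C)O[C@@H:3]1[CH2:9][N:8]=[N:4][C:5]1(C)C`. The diazomethane partner, `[CH2:9]=[N+:8]=[N-:4]`, is the same in both. C5 carries two methyl groups in both members. C3 carries one hydrogen and the group that varies. In the dimethoxymethyl member, that group joins C3 through an acetal carbon bearing two methoxy groups. In the isopropoxy member, an ether oxygen sits directly on C3. I commit to the location: the change stands on C3, an atom that gains a bond. Two bonds must form, C9-C3 and N4-C5. C3-C5 drops to a single bond, and so does C9-N8. The drawn product has a five-membered ring.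

What would one expect from these structures alone? The forecaster reasoned that diazomethane would react as a nucleophilic dipole and that its carbon end would prefer a relatively electron-poor alkene carbon. It reasoned that the isopropoxy oxygen would push lone-pair density into the double bond and that this would be the mismatched direction for the dipole. It also mistakenly expected that conjugation to stiffen the double bond, whereas such donation stabilizes the alkene but lessens its double-bond character. That supposed stiffening would have to be given up as C3 rehybridized. The forecaster reasoned that the two oxygens of the dimethoxymethyl group would act only inductively and would draw a little density out of the alkene. The forecaster concluded that the dimethoxymethyl member would have the lower barrier, and it guessed the gap as well.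

Unless the sentence names something else, read every energy as electronic energy at ωB97M-V/def2-TZVP on geometries from B3LYP-D3(BJ)/def2-SVP in the gas phase and every barrier as measured from the separated molecules. On the direction, the blind forecast that the dimethoxymethyl member would have the lower barrier holds: the barrier in electronic energy above the separated molecules at ωB97M-V/def2-TZVP//B3LYP-D3(BJ)/def2-SVP in the gas phase for the dimethoxymethyl member, 17.7 kcal/mol, is lower than that for the isopropoxy member, 21.2 kcal/mol. The blind forecast of 3.0 kcal/mol for the gap by which the dimethoxymethyl member would lie below the other, both barriers taken in electronic energy above the separated molecules at ωB97M-V/def2-TZVP//B3LYP-D3(BJ)/def2-SVP in the gas phase, came out 0.5 kcal/mol too small, which counts as a hit. Setting the two members side by side, the barrier in electronic energy above the separated molecules at ωB97M-V/def2-TZVP//B3LYP-D3(BJ)/def2-SVP in the gas phase of the isopropoxy member lies 3.5 kcal/mol above that of the dimethoxymethyl member.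

Now I turn to the transition states. The varied group stands on C3. The next bond to ask about is C9-C3. C9-C3 at the transition state of the isopropoxy member, 2.22 Å, is shorter than that bond at the transition state of the dimethoxymethyl member, 2.26 Å. That settles this distance, and I move to the remaining comparisons. Bond orders are Wiberg bond orders in the IAO basis, at B3LYP-D3(BJ)/def2-SVP. The two members are about the same in the N4-C5 distance, the mean share of their change in bond order that the two forming bonds have made and the synchronicity, all at the transition state. Where on the path do the two saddle points stand? The transition state is early in both members. Then I go to the end of the step. The reaction energy in electronic energy between the separate, relaxed molecules of the two sides at ωB97M-V/def2-TZVP//B3LYP-D3(BJ)/def2-SVP in the gas phase for the isopropoxy member, -37.3 kcal/mol, is higher than that for the dimethoxymethyl member, -40.4 kcal/mol. One pair of barriers remains for me to read, on the geometries' own footing. The barrier in electronic energy above the separated molecules at B3LYP-D3(BJ)/def2-SVP in the gas phase for the isopropoxy member, 17.8 kcal/mol, is higher than that for the dimethoxymethyl member, 13.8 kcal/mol.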